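`COc1cccc([C:8]2=[CH:6][CH2:9][C:2](=O)[O:4][C@H:5]2C)c1`

Start with what sits on the reacting atoms. C5 carries a methyl group and is bonded to O4, the ring oxygen. C2 is the carbonyl carbon, bonded to O4 and to the methylene C9. C8 carries the methoxyphenyl ring, is joined to C6 by a double bond and is also bonded to C5. The ring you see has six members. Here is the step: `COc1cccc([C:8]2=[CH:6][CH2:9][C:2](=O)[O:4][C@H:5]2C)c1>>COc1cccc(/[C:8]([CH:6]=[CH2:9])=[CH:5]/C)c1.O=[C:2]=[O:4]`.

As drawn, from left to right, this step is a retro-hetero-Diels-Alder loss of carbon dioxide from a 3,6-dihydro-2-pyranone to a diene.

You can read the changes off the drawing. C9-C2 and C5-O4 break, and C2 and O4 leave as carbon dioxide. C9-C6 rises to a double bond, C8-C5 rises to a double bond, O4-C2 rises to a double bond, and C6-C8 drops to a single bond.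

What would you forecast from the structures alone? The forecaster reasoned that one cyclic transition state would carry the whole change, with one stage and one saddle. The forecaster judged that C5-O4 and C9-C2 would be unequal. It reasoned that the polar C5-O4 would leave electron deficiency at C5 as it broke, and that the aryl-substituted allyl system and the methyl group would share that charge. The forecaster expected less gain from early stretching at C9-C2, so C5-O4 should lead. The forecaster reasoned that the energy change would be near thermoneutral, so the transition state should be central. The forecaster thought that breaking two sigma bonds would have a price in energy, and it guessed a figure for the barrier.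

Now walk along the path with the calculation. For everything that comes, energies are given in electronic energy at B3LYP-D3(BJ)/def2-SVP in the gas phase, unless something else is named, and a barrier is counted from the minimum at the reactant end of the path. One more convention: the bond orders are of Wiberg's kind, in the IAO basis.

Watch C9-C2 and C5-O4 as you go: at 4% of the stretch of the path in which the bonds change the electronic energy at B3LYP-D3(BJ)/def2-SVP in the gas phase is 15.3 kcal/mol above the minimum at the reactant end of the path, with C9-C2 at 1.53 Å (bond order 0.94), C5-O4 at 1.62 Å (0.82).

Where does the transition state lie? The transition state comes at 55% of the stretch of the path in which the bonds change. The blind forecast that the transition state would be central holds: judged by how far the bond changes have come, the transition state is central.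

How high is it? The saddle point costs you a barrier of 44.6 kcal/mol in electronic energy above the minimum at the reactant end of the path at B3LYP-D3(BJ)/def2-SVP in the gas phase. Beside it stands a barrier of 50.5 kcal/mol in electronic energy above the minimum at the reactant end of the path at ωB97M-V/def2-TZVP//B3LYP-D3(BJ)/def2-SVP in the gas phase. On the height, the blind forecast of 37.0 kcal/mol for the barrier in electronic energy above the minimum at the reactant end of the path at B3LYP-D3(BJ)/def2-SVP in the gas phase came out 7.6 kcal/mol too low.

Do the two breaking bonds go together or one after the other? C5-O4 reaches half of its change at 41% of the stretch of the path in which the bonds change, and C9-C2 reaches half of its change at 61% of that stretch. C5-O4 is further along than C9-C2 at the transition state. For the sequence, the blind forecast that C5-O4 would change before C9-C2 along the path holds: along the path C5-O4 changes before C9-C2. The forecast that the path would run in one stage holds: along the path the bonds change in one stage.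

Return to C9-C2 and C5-O4 once more: at 97% of the stretch of the path in which the bonds change the electronic energy at B3LYP-D3(BJ)/def2-SVP in the gas phase is 23.9 kcal/mol above the minimum at the reactant end of the path, with C9-C2 at 2.33 Å (bond order 0.09), C5-O4 at 2.51 Å (0.02).

At 97% of that stretch the path is not yet at its end: the energy there lies 20.9 kcal/mol above the minimum at the product end of the path. The calculation gives a 3.0 kcal/mol reaction energy in electronic energy between the minima at the two ends of the path at B3LYP-D3(BJ)/def2-SVP in the gas phase.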